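Here is the molecule you asked about: `Cc1cccc[c:4]1[NH:5][C:3](=[O:1])[C@H:2](C)SC1=CC(=O)c2ccccc2C1=[O:6]`. Begin at the naphthoquinone end, where a benzene ring is fused to a quinone ring. The quinone ring carries a sulfur atom on one carbon, and O6 is the carbonyl oxygen on the carbon beside it. From that sulfur, step along the chain to C2, which holds a hydrogen and a methyl group and has a fixed handedness in the drawing. C2 is bonded to the carbonyl carbon C3, and C3 carries O1. The next step, C3-N5, brings you to the moving part. N5 holds H5 and C4, and C4 belongs to a benzene ring with a methyl group on the neighbouring ring carbon.

What happens here is a turn around the bond from carbon to nitrogen in an N-aryl amide. Look along C3-N5: O1 and C2 stand at the near end, and C4 and H5 stand at the far end. A neural network potential named OrbMol v2 produced both energies and geometries. Before the turn C4 stands on the side of O1, and after the turn H5 does. The group joined through C4-N5 turns as well.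

The drawing leaves several things open. By which path do H5 and C4 exchange places? Does C3-N5 stretch on the way, and does the carbonyl respond? Does the geometry at N5 change? Does H5 come near O6, out on the quinone ring? And how high is the climb?

Follow the groups on N5 first. The dihedral angle O1-C3-N5-H5 goes from about 165° through 68° in the transition structure to about 10°. At the saddle point the torsion O1-C3-N5-C4 comes to -68°; it is about 15° before the turn and about 180° after the turn. Picture the saddle point from the carbonyl side: at the transition state both groups on N5 lean toward O1, one on each face of the carbonyl plane.

Now take the bond itself. At the saddle point C3-N5 reads 1.43 Å; it is 1.36 Å before the turn and 1.36 Å after the turn. The total of the bond angles around N5 is 355° before the turn, about 345° in the transition structure and 360° after the turn. Move outward to the neighbours of C3. C3-O1 goes from 1.22 Å before the turn to 1.20 Å at the saddle and to 1.22 Å after the turn. At the saddle point C3-C2 comes to 1.51 Å; it is 1.53 Å before the turn and 1.52 Å after the turn. OrbMol v2 aims to copy ωB97M-V with def2-TZVPD. Return to the quinone end of the chain. H5···O6 passes from 3.1 Å through 2.2 Å in the transition structure to 3.4 Å. Values are gas-phase electronic energy, measured from the starting form, save where noted.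

The turn takes a climb of 15.6 kcal/mol in electronic energy to the saddle point. Its thermal account gives a barrier of 14.6 kcal/mol in free energy (298 K, one atmosphere, low modes after Grimme). The path was traced from a single initial conformer. Counted from the start, the final form is 1.9 kcal/mol higher in electronic energy. The free energy of the step at 298 K comes to 1.6 kcal/mol. Seen from the final form, the same path has a barrier of 13.7 kcal/mol in electronic energy for the way back. Only one of the two ways over the top was computed.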